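On the left of `C[C:7]#[N+:9][CH2-:1].CC(C)N(C)[C:3]#[N:8]>>CC(C)N(C)[C:3]1=[N:8][CH2:1][N:9]=[C:7]1C`, a methyl group sits on C7 of the ylide, and C1, the methylene end, bears the formal negative charge next to N9, which bears the formal positive charge. In the partner, C3 of the cyano group carries an amino nitrogen with a methyl and an isopropyl group, and N8 is the terminal atom. The step drawn here, read from left to right, is a 1,3-dipolar cycloaddition of a nitrile ylide to a cyano group. Two bonds form: C7-C3 joins the methyl-bearing carbon of the ylide to the cyano carbon, and C1-N8 joins the methylene end to the cyano nitrogen. C3-N8, a triple bond in the cyano group, is drawn as a double bond in the product. The product has a new five-membered ring of C3, N8, C1, N9 and C7, with the amino group on C3, the methyl group on C7 and two hydrogens on C1; the triple bond of the ylide stands there as the second ring double bond, and the formal charges are gone. Counted from the separated molecules: electronic energies, gas phase, geometries from B3LYP-D3(BJ)/def2-SVP throughout. 6.3 kcal/mol at B3LYP-D3(BJ)/def2-SVP, 8.5 kcal/mol at ωB97M-V/def2-TZVP: this step's barrier moves by +2.2 kcal/mol between the two. In its class the 34 steps computed alike have a median move of +2.5 kcal/mol; the middle eight tenths reach from +1.9 kcal/mol to +3.0 kcal/mol: this step lies inside that span. Take the barrier at B3LYP-D3(BJ)/def2-SVP of a next step computed alike and add the median of its class; the barrier at ωB97M-V/def2-TZVP should lie within 0.6 kcal/mol of that: of the steps counted, eight of ten or more bear that out. With nothing added this step's barriers at B3LYP-D3(BJ)/def2-SVP and at ωB97M-V/def2-TZVP lie 2.2 kcal/mol apart; once the median is added the distance is 0.3 kcal/mol (the sum: 8.8 kcal/mol): within the allowance. This step is itself among the 34 steps counted.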